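In `COC[C@H]1C[C@H:3]2[CH:8]=[CH:6][C@@H:9]1[N:2]=[N:7]2>>COC[C@H]1C[CH:3]=[CH:8][CH:6]=[CH:9]1.[N:7]#[N:2]`, a methoxymethyl group sits on the saturated ring carbon joined to C9, and that carbon is linked to C3 through a methylene carbon. C3 and C9 each carry one hydrogen and one nitrogen atom, and no other substituent stands on either of them. The reactant is a cyclic azo compound: N2 and N7 share a double bond, N2 is joined to C9, and N7 is joined to C3. C3 and C9 are connected by two carbon paths, one through the methylene carbon and the substituted carbon, the other through C8 and C6, which share the carbon-carbon double bond. In the reaction, C3-N7 breaks and N2-C9 breaks, which releases the nitrogen atoms as dinitrogen, and N7-N2 becomes its triple bond. C3-C8 rises to a double bond, C9-C6 rises to a double bond, and C6-C8 drops to a single bond. The carbon ring of the product is a conjugated diene, in which C3 and C9 each bear one hydrogen and no nitrogen. This reaction's class has a card (the numbers of one class's reactions, counted together), which rests on 37 reactions of our own computing; each is, as drawn, a retro-Diels-Alder loss of dinitrogen from the bridged adduct of an azine and an alkene or allene; these reactions all start from the adduct of 3-methyl-1,2,4,5-tetrazine, pyridazine or a 1,2,4-triazine, and ethene, a monosubstituted alkene, an (E)-1,2-disubstituted alkene, a 1,1-disubstituted alkene or a cyclopropene; their size: 9 to 12 non-hydrogen atoms in all. A barrier counts from the minimum at the reactant end of the path; all energies are electronic, at ωB97M-V/def2-TZVP//B3LYP-D3(BJ)/def2-SVP in the gas phase. With 10.0 kcal/mol as their median, eight of ten of the card's barriers fall between 8.8 kcal/mol and 11.4 kcal/mol. Tried on its own members, each left out in turn, the median of the others misses the calculated barrier by 0.8 kcal/mol on the mean; 92% of these estimates lie within two kcal/mol. For this reaction the estimate, the median of the other members, is 10.0 kcal/mol. The barrier that the calculation finds for this reaction is 9.8 kcal/mol. That lies inside the span of the card's middle eight tenths. By 0.2 kcal/mol the estimate is too high: a miss smaller than the card's mean error, 0.8 kcal/mol. The two breaking bonds go by length on the card: the shorter of each reaction with the shorter ones, the longer with the longer; at the saddle point, in eight of ten of the card's reactions the shorter breaking bond (C3-N7 here) measures between 1.79 Å and 1.82 Å; the card's estimate is 1.81 Å, the calculated length 1.81 Å; in eight of ten of the card's reactions the longer breaking bond (N2-C9 here) measures between 1.81 Å and 1.84 Å; the card's estimate is 1.83 Å, the calculated length 1.82 Å.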